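`[n:2]1[c:3]2[c:9]([cH:10]nn2c(cc1C)N(CCC)CCC)-[c:6]1[c:1](nc(N(C)C)c[c:5]1[CH3:4])[CH3:8]`

The bond C9-C6 turns here, joining the five-membered ring of a fused bicycle to a pyridine ring: `[n:2]1[c:3]2[c:9]([cH:10]nn2c(cc1C)N(CCC)CCC)-[c:6]1[c:1](nc(N(C)C)c[c:5]1[CH3:4])[CH3:8]`. No bond forms or breaks: this is a rotation around the bond linking two aromatic rings, by way of the flat form. The six-membered ring of the bicycle carries a dipropylamino group and a methyl group, and the pyridine ring carries a dimethylamino group. Around C9-C6, C5 bears a methyl group, C1 bears a methyl group, C3 belongs to a fused ring and C10 bears a hydrogen. Going through the plane brings C3 past C1 and C10 past C5. OrbMol v2 (a neural network potential) provided both energies and geometries.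

The forecaster read the pyridine ring as the doubly hindered partner, with a methyl on each side of the bond, while the five-membered side offered only the hydrogen on C10 and the ring-fusion atom C3, whose neighbouring nitrogen N2 had a lone pair in place of a substituent. In the flat form the forecaster saw the methyl on C5 pressing against the hydrogen on C10 and the methyl on C1 pressing against C3 and the lone pair of N2, and judged that these contacts together ruled out a near-flat minimum. Conjugation between the rings seemed worth little against this strain, so the forecaster placed the start strongly twisted yet short of perpendicular, as a slight tilt might let a methyl hydrogen sit near the lone pair of N2. The barrier was taken as the cost of forcing both methyls through the plane at once. The forecaster reasoned that the five-membered ring splayed its outer angles wide, moving C10 and N2 away from the methyls and keeping the barrier below that of a comparable biphenyl with both ortho positions of one ring methylated. Stretching of the bond and bending of the methyls out of the plane promised further relief, and the contact with the lone pair looked milder than one with a carbon-hydrogen group, though the fused ring stayed rigid. With a little given back by regained conjugation, the forecaster settled on a rotation hindered but not locked.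

The calculation then followed the turn across the plane from one minimum to the other. The potential was built to copy ωB97M-V in def2-TZVPD. The angle between the two ring planes moves from about 70° through 4° at the saddle point to about 65°. The guess for the twist at the start, 75°, lay about 5° too wide. At the saddle point the dihedral angle C3-C9-C6-C5 comes to -179°. Where C3 passes C1, N2···H8 closes to 2.41 Å at the transition state. At the transition state, where C10 meets C5, H10···H4 is down to 1.95 Å. C9-C6 passes from 1.48 Å through 1.49 Å in the transition state to 1.48 Å. The angle C3-C9-C6 is 127° before the turn, 133° at the saddle point and 127° after the turn. Numbers mean gas-phase electronic energy, counted from the first minimum. The path crosses a saddle point 16.4 kcal/mol above the start. One initial conformer stands behind the barrier. On the barrier the forecaster said 12.0 kcal/mol, which is 4.4 kcal/mol too low. End minus start is 0.0 kcal/mol, too little to call one the lower. Only this passage was computed, not the one that brings C3 past C5.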